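`CCO[C:7]1=[CH:1][CH:2]=[CH:9][C@@:6]1(C)[C:8](=O)OC>>CCO[C:7]1=[C:6](C)[C@H:9]([C:8](=O)OC)[CH:2]=[CH:1]1`

`CO[C:8](=O)[C@@:6]1(C)[CH:9]=[CH:2][CH:1]=[C:7]1OC(C)C>>CO[C:8](=O)[C@@H:9]1[C:6](C)=[C:7](OC(C)C)[CH:1]=[CH:2]1`

The two reactions shown share their class: either one, taken from left to right as drawn, is a [1,5]-sigmatropic shift of an acyl group around a cyclopentadiene ring.

The ethoxy member and the isopropoxy member share one ring and one ester group. On the left-hand side of each stands a five-membered carbon ring, C6, C7, C1, C2 and C9, with double bonds C7-C1 and C2-C9. Its one saturated ring atom, C6, carries a methyl group and the methyl ester group, attached through the carbonyl carbon C8. On the right-hand side of each stands an isomer in which C9 is the saturated ring atom, bearing a hydrogen and the ester group, while the methyl group remains on C6. The right-hand side has the new bond C8-C9, and C8-C6 is lost. In the ring, C6-C7 and C2-C1 rise to double bonds, and C9-C2 and C1-C7 drop to single bonds. The one group changed is the alkoxy group on C7: ethoxy in the ethoxy member, isopropoxy in the isopropoxy member. C7 is an atom of two bonds whose order changes. On the left-hand side it stands next to C6, the atom bonded to C8. On the right-hand side C6 lies between C7 and C9, the atom bonded to C8.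

The same structures, those optimised at B3LYP-D3(BJ)/def2-SVP, are used at both levels; right-hand side less left-hand side, taken between the reactant and the product, each at its lowest located minimum: that is either member's reaction energy; lower means more negative or less positive, and a lower member is named only where the two differ by more than 1.0 kcal/mol; only the level changes; the reaction energies stay electronic and in the gas phase.

The reaction energies at B3LYP-D3(BJ)/def2-SVP are 0.2 kcal/mol (the ethoxy member) and -0.2 kcal/mol (the isopropoxy member); the two differ by 0.4 kcal/mol: too close to call.

For the reaction energy at ωB97M-V/def2-TZVP the calculation returns 0.9 kcal/mol for the ethoxy member and -0.2 kcal/mol for the isopropoxy member; the two differ by 1.1 kcal/mol, with the isopropoxy member the lower.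

The difference, the isopropoxy member's reaction energy less the ethoxy member's, is what a formal exchange would cost or give: the isopropoxy member's reaction forwards together with the ethoxy member's backwards.

Putting ωB97M-V/def2-TZVP in place of B3LYP-D3(BJ)/def2-SVP shifts the ethoxy member's reaction energy by +0.7 kcal/mol and the isopropoxy member's by 0.0 kcal/mol: the difference goes from -0.4 kcal/mol to -1.1 kcal/mol, a change of 0.7 kcal/mol.

From 129 reactions of this class 155 pairs were formed and counted: the median shift of a reaction energy is 0.6 kcal/mol in size, the median change of a difference 0.3 kcal/mol; eight in ten differences change by 0.7 kcal/mol or less; 78 pairs can be ranked at B3LYP-D3(BJ)/def2-SVP, and at ωB97M-V/def2-TZVP the ranking is unchanged in 60, reversed in none and lost, as too close, in 18; the pairs counted for the class include this pair.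

In the case of one more pair from this class, the difference at ωB97M-V/def2-TZVP can be put equal to the one at B3LYP-D3(BJ)/def2-SVP, a rule that is off by 0.7 kcal/mol or less eight times out of ten; the ranking is kept in 60 of 78 ranked pairs; one reaction energy alone shifts by 0.6 kcal/mol in the median, at least double the 0.3 kcal/mol of a difference; the accuracy of either level is not what these counts test.

In this pair the difference changes by 0.7 kcal/mol, within the rule's 0.7 kcal/mol; at B3LYP-D3(BJ)/def2-SVP no lower member can be named, while at ωB97M-V/def2-TZVP the isopropoxy member lies lower.

How often such an estimate holds was counted on some computed cases of the class; for further cases it may hold less often.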